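The bond to break in `CCC(=O)[C:2]1=[CH:7][O:8][C:5]1(C)C>>CCC(=O)[C:2]([CH:7]=[O:8])=[C:5](C)C` is O8-C5, and double bonds have to be made at O8-C7 and C2-C5. As drawn, from left to right, this step is a four-electron ring opening of a 2H-oxete.

On the left stands a four-membered ring of three carbons and one oxygen. Inside that ring, O8 is held by single bonds to C7 and C5, and C7-C2 is the double bond. C2 bears a propanoyl group, an ethyl ketone attached to the ring. C5 is the saturated ring carbon and bears two methyl groups. C7 bears one hydrogen.

On the right stands an open-chain molecule with no ring at all, a keto aldehyde. O8-C5 is gone, and O8 is the oxygen of an aldehyde group whose carbon is C7. O8-C7 rises to a double bond. C7-C2 drops to a single bond. C2-C5 rises to a double bond, the one carbon-carbon double bond of the product. On the product side, C2 carries two carbonyl groups, the ketone and the aldehyde.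

Both reaction energies are differences between the reactant and the product, each at its lowest located minimum, product side less reactant side; geometries, harmonic frequencies and energies are all computed at B3LYP-D3(BJ)/def2-SVP in the gas phase; throughout this class one molecule becomes another. This step has an electronic reaction energy of -16.0 kcal/mol; with zero-point energy it stands at -16.8 kcal/mol: a correction of -0.8 kcal/mol. With the count of molecules unchanged no vibration is won from free motion or lost to it; each vibration holds zero-point energy even at absolute zero, and the correction comes from how stiff the vibrations are on either side. For the 14,077 computed steps of whatever class in which one molecule becomes another, the largest with 26 non-hydrogen atoms, the corrections have their median at 0.0 kcal/mol; -0.9 kcal/mol to +1.8 kcal/mol holds four in five; where no class is known, nothing is added to the electronic reaction energy; keep a margin of 1.8 kcal/mol. -0.5 kcal/mol is the median correction of 319 counted steps of this one class; four in five of them lie from -0.9 kcal/mol to -0.2 kcal/mol; this step lies inside that range. Knowing the class sharpens the estimate: take 0.5 kcal/mol off the electronic reaction energy of a further step to reach the one with zero-point energy, margin 0.4 kcal/mol, that range's farthest reach from its median; both margins are on the correction between the two kinds of energy, neither on the level's own error. On this step the coarser rule adds nothing: -16.0 kcal/mol against -16.8 kcal/mol computed, 0.8 kcal/mol apart, inside the coarser rule's margin of 1.8 kcal/mol. By the class's median, -16.0 kcal/mol less 0.5 kcal/mol, the estimate for this step is -16.5 kcal/mol: a gap of 0.3 kcal/mol to the computed -16.8 kcal/mol, inside the class's margin of 0.4 kcal/mol; of the two the class's rule lands nearer.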